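The exam question: follow the reaction `C[C:9]#[N+:7][O-:4].CC(=O)[C:1]#[CH:8]>>CC(=O)[c:1]1[o:4][n:7][c:9](C)[cH:8]1` along its path from the reactant end to the product end, and say where its transition state lies and how high its barrier stands.

The bonds to be made are C9-C8 and O4-C1, and the drawing marks no bond that breaks. As drawn, from left to right, this step is a 1,3-dipolar cycloaddition of a nitrile oxide to an alkyne. In the nitrile oxide `C[C:9]#[N+:7][O-:4]` the atoms C9, N7 and O4 form a chain, with C9 and N7 joined by a triple bond, a formal positive charge on N7 and a formal negative charge on O4. C9 also carries the methyl group. In the alkyne `CC(=O)[C:1]#[CH:8]` C1 and C8 are joined by a triple bond; C1 carries the acetyl group and C8 carries a hydrogen. Both new bonds join an end of the chain to an end of the alkyne: C9 goes to C8 and O4 goes to C1. So a ring of five atoms closes in `CC(=O)[c:1]1[o:4][n:7][c:9](C)[cH:8]1`, running C1, O4, N7, C9, C8 and back to C1. The formal charges are gone there, and C9-N7 and C8-C1 are ring bonds in place of triple bonds.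

Two conventions come in here. What follows is electronic energy at B3LYP-D3(BJ)/def2-SVP in the gas phase, with each barrier counted from the complex of the two partners, wherever nothing else is named. By bond order is meant the Wiberg bond order in the IAO basis.

Look at the pairs C9 and C8, O4 and C1. The point at 3% of the stretch of the path in which the bonds change has an electronic energy at B3LYP-D3(BJ)/def2-SVP in the gas phase of 11.8 kcal/mol above the complex of the two partners, with 2.45 Å for C9-C8 (bond order 0.09), 2.61 Å for O4-C1 (0.05).

Where does the transition state lie? The transition state comes at 21% of the stretch of the path in which the bonds change.

How high is the barrier there? The calculation gives a barrier of 15.7 kcal/mol above the complex of the two partners, in electronic energy at B3LYP-D3(BJ)/def2-SVP in the gas phase. Beside it stands a barrier of 18.4 kcal/mol above the complex of the two partners, in electronic energy at ωB97M-V/def2-TZVP//B3LYP-D3(BJ)/def2-SVP in the gas phase.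

What do the two forming bonds show at the transition state? At the transition state the two forming bonds stand, on average, at 18% of their change in bond order; under 40% counts as early and over 60% as late, so it is early; the per cent of the stretch measures something else, the place on the way.

Do C9-C8 and O4-C1 change together or one after the other? Along the path C9-C8 changes before O4-C1.

How far along the stretch does each bond reach the middle of its change? C9-C8 has made half of its change by 39% of the stretch of the path in which the bonds change, and O4-C1 has made half of its change by 61% of that stretch. The path runs in one stage.

Now the same two pairs of atoms once more, C9 with C8 and O4 with C1. The point at 76% of the stretch of the path in which the bonds change has an electronic energy at B3LYP-D3(BJ)/def2-SVP in the gas phase of 29.4 kcal/mol below the complex of the two partners, with 1.50 Å for C9-C8 (bond order 1.08), 1.85 Å for O4-C1 (0.75). The point at 76% of that stretch is not the path's end: its energy stands 47.2 kcal/mol above the minimum at the product end of the path. The step as a whole has a reaction energy of -76.6 kcal/mol between the minima at the two ends of the path, in electronic energy at B3LYP-D3(BJ)/def2-SVP in the gas phase.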